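Notes to self on one reaction step. Start with what the forecaster could see: the two structures, the bonds that change, the level, the medium and the question asked, and no number of the calculation.

The step as drawn is `CC[C:2]#[N+:9][CH2-:6].C[C:4]#[C:5]c1cccnc1>>CC[C:2]1=[N:9][CH2:6][C:4](C)=[C:5]1c1cccnc1`. As drawn, from left to right, this step is a 1,3-dipolar cycloaddition of a nitrile ylide to an alkyne. Partner A is `[CH2-:6][N+:9]#[C:2]CC`, which bears C2, C6 and N9, and partner B is `C[C:4]#[C:5]c1cccnc1`, which bears C4 and C5.

Reading the drawing: partner A carries its ethyl group on C2, and N9 stands between C2 and C6. C6 is the methylene end and bears the formal negative charge, while N9 bears the formal positive one. Partner B has a triple bond between C4 and C5, with the methyl group on C4 and the pyridyl ring on C5. Two bonds form, C2-C5 and C6-C4. The product carries a five-membered ring. In it, C2 is double-bonded to N9, C6 is a ring methylene, and a double bond joins C4 and C5.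

Now the forecast. The forecaster reasoned that the carbanion end C6 would lead the attack on C4. It reasoned that this attack would place negative charge on C5, where the pyridyl ring could spread it. It also expected the methyl group on C4 to raise the energy of the alternative attack. The forecaster concluded that C6-C4 should be the shorter of the two forming bonds at the transition state, with C2-C5 clearly longer. It judged the step strongly exothermic, so the transition state should sit early along the path. The forecaster pictured an electronic barrier with a free-energy cost on top, which should come from the tightening of the pre-reaction complex.

On to the calculation, and to the geometry before any energy. The path runs in one stage, and the saddle point has a single imaginary frequency of 317i cm-1. Of the stretching of the two forming bonds in the imaginary mode, C2-C5 makes up 25%, and of the stretching of the two forming bonds in the imaginary mode, C6-C4 makes up 75%.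

How far apart are the reacting atoms at that saddle point? Take the carbon-carbon contact on the ethyl side: the optimised structure has C2-C5 measuring 2.48 Å at the transition state. The forecast of 2.55 Å for C2-C5 was 0.07 Å too long, which counts as a hit. On the methyl side, the same structure has C6-C4 measuring 2.46 Å. The forecast of 2.20 Å for C6-C4 was 0.26 Å too short. Side by side, C2-C5 at the transition state, 2.48 Å, and C6-C4, 2.46 Å, are about the same. For scale, the ring in the product has C2-C5 measuring 1.49 Å at the product end of the path and C6-C4 measuring 1.51 Å.

How far have the bonds come in electronic terms? For what comes next, by bond order is meant the Wiberg bond order in the IAO basis, by charge the IAO charge, at B3LYP-D3(BJ)/def2-SVP. The forming bonds show C2-C5 with a bond order of 0.16 at the transition state and C6-C4 with a bond order of 0.22. The bonds already present in the partners stand at C5-C4 with a bond order of 2.52 and C6-N9 with a bond order of 1.41. C2-C5 stands at 15% of its change in bond order, and C6-C4 stands at 21% of its change in bond order. On average the two forming bonds stand at 18% of their change in bond order. The same structure comes with a synchronicity of 0.83 at the transition state. That brings up the position of the saddle point along the path: the blind forecast that the transition state would be early holds: the saddle point is early.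

Which way does charge move between the partners? At the saddle point, partner A has given up 0.16 e of charge at the transition state, and partner B has taken up 0.16 e of charge at the transition state. The orbital energies of the separate molecules belong beside this. The calculation places the HOMO of partner A at -5.3 eV at B3LYP-D3(BJ)/def2-SVP and the LUMO of partner A at -0.1 eV at B3LYP-D3(BJ)/def2-SVP. For the other molecule it places the HOMO of partner B at -6.5 eV at B3LYP-D3(BJ)/def2-SVP and the LUMO of partner B at -1.2 eV at B3LYP-D3(BJ)/def2-SVP. The gap from the HOMO of partner B to the LUMO of partner A at B3LYP-D3(BJ)/def2-SVP, 6.4 eV, is larger than the gap from the HOMO of partner A to the LUMO of partner B at B3LYP-D3(BJ)/def2-SVP, 4.1 eV.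

On to the energies: unless something else is named, barriers are counted from the complex of the two partners and given in free energy (low modes after Grimme, 1 M), in the gas phase, at ωB97M-V/def2-TZVP//B3LYP-D3(BJ)/def2-SVP. Over the whole path the calculation reaches a -82.6 kcal/mol reaction energy in free energy (low modes after Grimme, 1 M) between the minima at the two ends of the path at ωB97M-V/def2-TZVP//B3LYP-D3(BJ)/def2-SVP in the gas phase.

Next, the surrounding continuum. The barrier, counted from the separated molecules, rises by 1.7 kcal/mol on the way from the gas phase into a conductor-like polarizable continuum model of acetonitrile, at B3LYP-D3(BJ)/def2-SVP, in electronic energy, and the barrier, counted from the separated molecules, rises by 2.4 kcal/mol on the way from the gas phase into the SMD (solvation model based on density) continuum model of acetonitrile, at B3LYP-D3(BJ)/def2-SVP, in electronic energy. The barrier, counted from the separated molecules, moves by 0.9 kcal/mol on the way from the gas phase into a conductor-like polarizable continuum model of toluene, at B3LYP-D3(BJ)/def2-SVP, in electronic energy: the two values count as about the same. The barrier, counted from the separated molecules, rises by 2.2 kcal/mol on the way from the gas phase into the SMD (solvation model based on density) continuum model of toluene, at B3LYP-D3(BJ)/def2-SVP, in electronic energy.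

How high is the climb itself in the gas phase, level by level? Keeping the structures of the saddle point and of the minima on both sides as B3LYP-D3(BJ)/def2-SVP gave them, the barrier in free energy (low modes after Grimme, 1 M) above the complex of the two partners in the gas phase is 13.6 kcal/mol at B3LYP-D3(BJ)/def2-SVP, 13.8 kcal/mol at B3LYP-D3(BJ)/def2-TZVP, 14.7 kcal/mol at M06-2X/6-311+G(d,p), 15.7 kcal/mol at ωB97X-D/def2-SVP and 14.7 kcal/mol at ωB97M-V/def2-TZVP. The blind forecast of 15.0 kcal/mol for the barrier in free energy (low modes after Grimme, 1 M) above the complex of the two partners at ωB97M-V/def2-TZVP//B3LYP-D3(BJ)/def2-SVP in the gas phase was 0.3 kcal/mol too high, which counts as a hit.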